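`c1coc([C:6]2=[CH:8][CH:5]=[CH:2][C@H:3]2[SiH3:7])c1`

Look at the bonds that have to be made and broken here, Si7-C2 and Si7-C3, in the reaction as drawn: `c1coc([C:6]2=[CH:8][CH:5]=[CH:2][C@H:3]2[SiH3:7])c1>>c1coc([C:6]2=[CH:3][C@H:2]([SiH3:7])[CH:5]=[CH:8]2)c1`. As drawn, from left to right, this step is a [1,5]-sigmatropic shift of a silyl group around a cyclopentadiene ring.

Which of the two is the new one? Si7-C2 forms and Si7-C3 breaks. And what is the molecule on the left? You have a ring of five carbons that carries a silyl group and a furan ring.

Now read that ring atom by atom. In the reactant, C3 is the one saturated carbon of the ring, and it bears Si7 and one hydrogen. On one side of C3 stands C2, on the other C6. C6 carries no hydrogen: it bears the furan ring, joined through the furan carbon next to the oxygen. The silyl group therefore starts on the ring carbon directly beside the furan-bearing carbon. C2, C5 and C8 each bear one hydrogen. C5 lies between C2 and C8, and C8 lies between C5 and C6. The two double bonds of the reactant are C8-C6 and C2-C5.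

What do you find on the right? In the product, C2 is the saturated carbon, and it bears Si7 and one hydrogen. Its ring neighbours are C3 and C5. C3 bears one hydrogen and stands between C2 and C6, so it separates the silyl-bearing carbon from the furan-bearing carbon. Silicon has moved to the neighbouring ring carbon.

What happens to the ring bonds? C3-C6 rises to a double bond, and C5-C8 rises to a double bond. C2-C5 drops to a single bond, and C8-C6 drops to a single bond. The ring keeps its five carbons and its two double bonds, which now stand in new positions. The furan ring stays on C6 on both sides of the arrow, and Si7 keeps its three hydrogens. C3 in the reactant and C2 in the product are each drawn with a defined configuration.

Where on the path between these two structures does the saddle point lie, and where does that place this step among its like?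

A bond's progress is the share made of its change in Wiberg bond order from end to end of the path; the energies, electronic, in the gas phase, at B3LYP-D3(BJ)/def2-SVP, count from the minimum at the reactant end of the path. The step has a barrier of 15.1 kcal/mol and a reaction energy of +1.3 kcal/mol. At the saddle point Si7-C2 measures 2.14 Å (bond order 0.44) and Si7-C3 measures 2.15 Å (bond order 0.42). There the two forming and breaking bonds have come 51% of their way on the mean; in its class, 152 steps computed alike, the median is 51% and eight of ten lie between 49% and 54%: this step lies inside that span. Cut in two at their median reaction energy, +1.4 kcal/mol, these steps part so: the half with the lower reaction energies has its saddle points at a median of 50%, the other half at 52%: in this class the bonds have come less far at the saddle points of the steps with the lower reaction energies; this step is of the half with the lower reaction energies. The 87 classes computed alike, cut in three by their median reaction energies: in the most downhill third (-107.9 kcal/mol to -31.5 kcal/mol) the classes' saddle points lie at a median of 27%, in the middle third at 39%, in the third at the uphill end (-9.5 kcal/mol to +39.7 kcal/mol) at 51%; this step's class, at +1.4 kcal/mol, is of the last third; for related steps textbooks know this direction, the more downhill the earlier the saddle point, as the Hammond postulate. Within 3 points of the median of this step's class: there lie eight of ten or more of its steps, and so much a next step of the class has to allow for; less far the lower that next step's reaction energy.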